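Reading the left side of the arrow, `CC(=O)c1ccc(S[C:9]([O:4][CH2:7][CH:8]=[CH2:6])=[S:2])cc1`: C9 carries three heteroatoms, S2 by a double bond, O4 by a single bond, and an aryl sulfur by a single bond. The right side is `CC(=O)c1ccc(S[C:9](=[O:4])[S:2][CH2:6][CH:8]=[CH2:7])cc1`. The step drawn here, read from left to right, is a [3,3] rearrangement of an O-allylic thiono compound to the S-allylic thiolo compound, drawn as one step.

Notes on the left molecule. O4 holds an allyl group through its methylene carbon C7. C8 is the middle carbon of that group, and C6 is its terminal methylene, joined to C8 by the double bond. Beyond the chain itself, these three carbons carry hydrogen and nothing else: two hydrogens on C7, one on C8, two on C6. S2 has C9 as its one partner. The aryl sulfur on C9 leads to a benzene ring with an acetyl group para to that sulfur.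

Notes on the right molecule, an isomer of the left one. C9 is now a carbonyl carbon, double-bonded to O4 and flanked by two sulfurs, S2 and the aryl sulfur. S2 carries the allyl group through C6, and C7 is the terminal methylene.

Bond by bond: S2-C6 is the new bond on the product side, and O4-C7 is gone. C9-O4 rises to a double bond, and S2-C9 drops to a single bond. In the chain, C7-C8 rises to a double bond, and C8-C6 drops to a single bond.

The two levels differ in how the energy is computed, not in the structures: the geometries are those of B3LYP-D3(BJ)/def2-SVP; all energies are electronic energies in the gas phase; reaction energies are differences between the reactant and the product, each at its lowest located minimum. This step's reaction energy reads -12.5 kcal/mol at B3LYP-D3(BJ)/def2-SVP and -13.5 kcal/mol at ωB97M-V/def2-TZVP; that is a shift of -1.0 kcal/mol. In this class, with 344 steps counted, the shift has its median at -1.3 kcal/mol; -1.9 kcal/mol to -0.8 kcal/mol holds eight of ten; this step, one of those counted, lies inside that span. For a further step of this class, its reaction energy at B3LYP-D3(BJ)/def2-SVP less 1.3 kcal/mol stands for the one at ωB97M-V/def2-TZVP, with a margin of 0.6 kcal/mol (how far that span reaches from its median); the margin tells how well the one level can stand in for the other in this class, not how accurate either is. Worked on this step, -12.5 kcal/mol less 1.3 kcal/mol makes -13.8 kcal/mol, where ωB97M-V/def2-TZVP gives -13.5 kcal/mol, 0.3 kcal/mol away, inside the margin.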